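`C[C:9]1(C)[C:3](=O)[O:7][C@H:4]1C(F)(F)F`

Two methyl groups sit on C9, and a hydrogen and a trifluoromethyl group sit on C4, in the reaction `C[C:9]1(C)[C:3](=O)[O:7][C@H:4]1C(F)(F)F>>C[C:9](C)=[CH:4]C(F)(F)F.O=[C:3]=[O:7]`. As drawn, from left to right, this step is a loss of carbon dioxide from a beta-lactone ([2+2] cycloreversion to an alkene). The reactant `C[C:9]1(C)[C:3](=O)[O:7][C@H:4]1C(F)(F)F` contains a single four-membered ring of three carbon atoms and one oxygen atom. Round the ring, C9 is bonded to the carbonyl carbon C3, C3 to the ring oxygen O7, O7 to C4, and C4 back to C9. C9 bears its two methyl groups and no hydrogen, so all four of its bonds run to carbon. C3 bears the carbonyl oxygen as its only substituent outside the ring. O7 is the ester oxygen, singly bonded to both of its ring neighbours. C4 is the one stereocentre of the molecule as drawn: its four different neighbours are O7, C9, the hydrogen and the carbon of the trifluoromethyl group. The trifluoromethyl group thus stands on the ring carbon bonded to oxygen, and the two methyl groups stand on the ring carbon bonded to the carbonyl carbon. Two ring bonds break, C9-C3 and C4-O7, and these two share no atom. C9-C4 rises to a double bond, which leaves C9 with its two methyl groups and C4 with its hydrogen and trifluoromethyl group in the alkene `C[C:9](C)=[CH:4]C(F)(F)F`. O7-C3 rises to a double bond, which leaves C3 with two doubly bonded oxygen atoms in `O=C=O`. Neither product contains a ring, and the stereocentre at C4 is gone. Gas phase, electronic energies, barriers from the reactant at its lowest located minimum; the geometries come from B3LYP-D3(BJ)/def2-SVP. Between B3LYP-D3(BJ)/def2-SVP and B3LYP-D3(BJ)/def2-TZVP this step's barrier moves by -2.3 kcal/mol: from 44.1 kcal/mol to 41.8 kcal/mol. Its class, 166 steps computed alike, has a median of -3.1 kcal/mol for that change, with eight of ten from -3.9 kcal/mol to -2.3 kcal/mol: this step lies at the upper edge of that span. The barrier at B3LYP-D3(BJ)/def2-SVP with the class's median added came within 0.8 kcal/mol of the barrier at B3LYP-D3(BJ)/def2-TZVP in eight of ten or more of these steps: allow for as much on a next step of the class. For this step too the sum came within the allowance: 41.0 kcal/mol, 0.8 kcal/mol from its barrier at B3LYP-D3(BJ)/def2-TZVP.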